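`Clc1cccc(-c2cccc[n:4]2)c1.[CH2:9]1[O:2][O:8]1`

The pyridine nitrogen N4 of `Clc1cccc(-c2ccccn2)c1` has two ring carbons beside it: one carries only hydrogen, and the other carries a phenyl ring with a chlorine meta to the link between the rings. In `[CH2:9]1[O:2][O:8]1` the oxygens O2 and O8 are bonded to each other and both to the methylene carbon C9, closing a three-membered ring. As drawn, the step is `Clc1cccc(-c2cccc[n:4]2)c1.[CH2:9]1[O:2][O:8]1>>Clc1cccc(-c2cccc[n+:4]2[O-:2])c1.[CH2:9]=[O:8]`. The step drawn here, read from left to right, is an oxidation of a pyridine at nitrogen to its N-oxide by a dioxirane. N4-O2 forms, O2-O8 breaks and O2-C9 breaks, while O8-C9 rises to a double bond in formaldehyde.

From the structures one would expect N4 to attack O2 as a nucleophile and to displace O8 at oxygen. The forecaster reasoned that the weak O2-O8 bond of the small ring would give way first and that O2-C9 would break only afterward as the carbonyl formed. Two stages should then appear along the path, under one barrier. The forecaster assumed that oxygen transfer to nitrogen would be intrinsically easy, and it expected the aryl ring next to N4 and its chlorine to add to the barrier. The forecaster expected a large release of energy from a peroxide going to a carbonyl double bond and an N-oxide, so the transition state should lie early.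

On the path itself, the level is B3LYP-D3(BJ)/def2-SVP in the gas phase, the energies are given in electronic energy and a barrier is counted from the complex of the two partners, unless something else is named. Throughout, charges are IAO charges and bond orders are Wiberg bond orders in the IAO basis. The atoms to watch on the climb are N4, O2, O8 and C9: the point at 25% of the stretch of the path in which the bonds change has an electronic energy at B3LYP-D3(BJ)/def2-SVP in the gas phase of 13.8 kcal/mol above the complex of the two partners, with 1.94 Å for N4-O2 (bond order 0.31), 1.79 Å for O2-O8 (0.63), 1.40 Å for O2-C9 (0.92).

Where does the transition state lie? The transition state lies at 40% of the stretch of the path in which the bonds change. The blind forecast that the transition state would be early holds: at the transition state the three forming and breaking bonds stand, on average, at 38% of their change in bond order; under 40% counts as early and over 60% as late, so it is early; the per cent of the stretch measures something else, the place on the way.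

How high is the barrier? The calculation gives a barrier of 25.6 kcal/mol in electronic energy above the complex of the two partners at ωB97M-V/def2-TZVP//B3LYP-D3(BJ)/def2-SVP in the gas phase. The climb on the path itself comes out as a barrier of 16.5 kcal/mol in electronic energy above the complex of the two partners at B3LYP-D3(BJ)/def2-SVP in the gas phase. The blind forecast of 14.0 kcal/mol for the barrier in electronic energy above the complex of the two partners at B3LYP-D3(BJ)/def2-SVP in the gas phase proved 2.5 kcal/mol too low.

Do O2-O8 and O2-C9 break together or one after the other? The blind forecast that O2-O8 would change before O2-C9 along the path holds: along the path O2-C9 lags behind O2-O8. O2-O8 has made half of its change by 36% of the stretch of the path in which the bonds change, and O2-C9 has made half of its change by 60% of that stretch. For the forming bond, N4-O2 has made half of its change by 45% of that stretch. N4-O2 is further along than O2-C9 at the transition state, and at the transition state, O2-O8 is further along than O2-C9.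

How many stages does the path have? The blind forecast that the path would run in two stages does not hold: the path has a single stage.

Beyond the transition state, N4-O2 is the bond to look at: the point at 100% of the stretch of the path in which the bonds change has an electronic energy at B3LYP-D3(BJ)/def2-SVP in the gas phase of 25.4 kcal/mol below the complex of the two partners, with 1.27 Å for N4-O2 (bond order 1.24), 2.61 Å for O2-O8 (0.04), 2.21 Å for O2-C9 (0.10). The path goes on beyond the point at 100% of that stretch: the energy there is still 6.9 kcal/mol above the minimum at the product end of the path. The step has a reaction energy of -32.3 kcal/mol in electronic energy between the minima at the two ends of the path at B3LYP-D3(BJ)/def2-SVP in the gas phase.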